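I start from the drawing: `C/[N+:9]([O-:5])=[CH:2]/c1ccc(F)cc1.c1coc([C:7]#[CH:6])n1>>C[N:9]1[O:5][CH:6]=[C:7](c2ncco2)[C@@H:2]1c1ccc(F)cc1`. On the left, N9 carries a methyl group and a positive formal charge, and O5 beside it carries the negative one. C2 is double-bonded to N9 and bears a hydrogen and a fluorophenyl ring, with the fluorine para to the link. C7 and C6 share a triple bond. C7 bears a five-membered ring holding one oxygen and one nitrogen, and C6 bears a hydrogen.

As drawn, from left to right, this step is a 1,3-dipolar cycloaddition of a nitrone to an alkyne.

Two bonds form: C2-C7 and O5-C6. C2-N9 drops to a single bond, and C7-C6 drops to a double bond. The new five-membered ring runs through N9, O5, C6, C7 and C2.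

How high is the saddle point on the way there? What becomes of that number when I change the kind of energy, the level, the medium? And where does the path end?

I fix my reference now: the level is ωB97M-V/def2-TZVP//B3LYP-D3(BJ)/def2-SVP in the gas phase, the energies are given in electronic energy and a barrier is counted from the separated molecules, unless something else is named. The step has a barrier of 9.2 kcal/mol in electronic energy above the separated molecules at ωB97M-V/def2-TZVP//B3LYP-D3(BJ)/def2-SVP in the gas phase.

I go through the kinds of energy one by one. Zero-point energy comes in, and I get a barrier of 10.2 kcal/mol in electronic energy with zero-point energy above the separated molecules at ωB97M-V/def2-TZVP//B3LYP-D3(BJ)/def2-SVP in the gas phase. Enthalpy is next, with a barrier of 9.8 kcal/mol in enthalpy above the separated molecules at ωB97M-V/def2-TZVP//B3LYP-D3(BJ)/def2-SVP in the gas phase.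

The free energy of activation is the free-energy difference between the saddle point and the separated molecules, at a given temperature and standard state.

I take the harmonic modes and get a barrier of 23.2 kcal/mol in free energy (harmonic, 1 atm) above the separated molecules at ωB97M-V/def2-TZVP//B3LYP-D3(BJ)/def2-SVP in the gas phase. The other standard state brings a barrier of 21.3 kcal/mol in free energy (harmonic, 1 M) above the separated molecules at ωB97M-V/def2-TZVP//B3LYP-D3(BJ)/def2-SVP in the gas phase. Now the low modes get their own treatment, and I have a barrier of 24.3 kcal/mol in free energy (low modes after Grimme, 1 atm) above the separated molecules at ωB97M-V/def2-TZVP//B3LYP-D3(BJ)/def2-SVP in the gas phase. Its counterpart at the other standard state is a barrier of 22.4 kcal/mol in free energy (low modes after Grimme, 1 M) above the separated molecules at ωB97M-V/def2-TZVP//B3LYP-D3(BJ)/def2-SVP in the gas phase.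

I check the same comparison at the level of the geometry. At B3LYP-D3(BJ)/def2-SVP in the gas phase, enthalpy in place of electronic energy moves the barrier, counted from the separated molecules, by 0.6 kcal/mol: the two values count as about the same. At B3LYP-D3(BJ)/def2-SVP in the gas phase, free energy (harmonic, 1 atm) in place of electronic energy raises the barrier, counted from the separated molecules, by 14.0 kcal/mol. At B3LYP-D3(BJ)/def2-SVP in the gas phase, free energy (low modes after Grimme, 1 M) in place of electronic energy raises the barrier, counted from the separated molecules, by 13.2 kcal/mol.

Now the structures stay put and the method changes. Level after level on the same structures (the saddle point and the minima on both sides, from B3LYP-D3(BJ)/def2-SVP), the barrier in electronic energy above the separated molecules in the gas phase reads 4.9 kcal/mol at B3LYP-D3(BJ)/def2-SVP, 11.2 kcal/mol at M06-2X/def2-TZVP, 8.3 kcal/mol at PBE0-D3(BJ)/def2-TZVP, 12.4 kcal/mol at ωB97X-D/def2-TZVP and 9.2 kcal/mol at ωB97M-V/def2-TZVP.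

I take the shifts one at a time. With B3LYP-D3(BJ)/def2-SVP as the reference, PBE0-D3(BJ)/def2-TZVP//B3LYP-D3(BJ)/def2-SVP gives a barrier, counted from the separated molecules, that is 3.4 kcal/mol higher, in electronic energy in the gas phase. With B3LYP-D3(BJ)/def2-SVP as the reference, M06-2X/def2-TZVP//B3LYP-D3(BJ)/def2-SVP gives a barrier, counted from the separated molecules, that is 6.3 kcal/mol higher, in electronic energy in the gas phase. With B3LYP-D3(BJ)/def2-SVP as the reference, ωB97X-D/def2-TZVP//B3LYP-D3(BJ)/def2-SVP gives a barrier, counted from the separated molecules, that is 7.5 kcal/mol higher, in electronic energy in the gas phase.

The surroundings come last. In the calculation, the barrier, counted from the separated molecules, rises by 5.1 kcal/mol on the way from the gas phase into a conductor-like polarizable continuum model of acetonitrile, at B3LYP-D3(BJ)/def2-SVP, in electronic energy. With the other model, the barrier, counted from the separated molecules, rises by 4.5 kcal/mol on the way from the gas phase into the SMD (solvation model based on density) continuum model of acetonitrile, at B3LYP-D3(BJ)/def2-SVP, in electronic energy. I turn to the second solvent, where the barrier, counted from the separated molecules, rises by 2.7 kcal/mol on the way from the gas phase into a conductor-like polarizable continuum model of toluene, at B3LYP-D3(BJ)/def2-SVP, in electronic energy. With its other model, the barrier, counted from the separated molecules, rises by 2.4 kcal/mol on the way from the gas phase into the SMD (solvation model based on density) continuum model of toluene, at B3LYP-D3(BJ)/def2-SVP, in electronic energy.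

Where does the step lead? The step shows a reaction energy that comes to -41.0 kcal/mol in electronic energy between the minima at the two ends of the path at B3LYP-D3(BJ)/def2-SVP in the gas phase. The step shows a reaction energy that comes to -45.1 kcal/mol in electronic energy between the minima at the two ends of the path at ωB97M-V/def2-TZVP//B3LYP-D3(BJ)/def2-SVP in the gas phase.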